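In `[N-:5]=[N+:6]=[O:4].C[C:3]#[C:1]c1ccco1>>C[c:3]1[n:5][n:6][o:4][c:1]1-c1ccco1`, the bonds to be made are O4-C1 and N5-C3, and no pair of atoms bonded on the left side is separated on the right side. The step drawn here, read from left to right, is a 1,3-dipolar cycloaddition of nitrous oxide to an alkyne. The left side holds two molecules. Nitrous oxide, `[N-:5]=[N+:6]=[O:4]`, is drawn as a chain of three atoms with two double bonds, a formal positive charge on the central N6 and a formal negative charge on the terminal N5. The alkyne, `C[C:3]#[C:1]c1ccco1`, has its triple bond between C1 and C3. C1, the carbon that receives O4, bears a furan ring, attached through the furan carbon next to the furan oxygen; C3, the carbon that receives N5, bears a methyl group. The right side holds one molecule, `C[c:3]1[n:5][n:6][o:4][c:1]1-c1ccco1`, which carries no formal charges. Its new ring has five atoms: three from nitrous oxide, namely O4, N6 and N5, and two from the alkyne, namely C1 and C3. In a Kekulé drawing of that ring, O4-N6 drops to a single bond, and the triple bond C1-C3 is replaced by a double bond between the same two carbons. The geometries, the harmonic frequencies and the energies all come from one level, B3LYP-D3(BJ)/def2-SVP in the gas phase; throughout this class two molecules become one; both reaction energies are differences between the separate, relaxed molecules of the two sides, product side less reactant side. In electronic energy the reaction energy is -44.4 kcal/mol, with zero-point energy -41.2 kcal/mol: this step's correction comes to +3.2 kcal/mol. Zero-point energy is what vibrations hold even at absolute zero, and the correction is its change from the reactant side to the product side; two molecules end as one, so free motion has turned into further vibrations, and the product side holds more zero-point energy. Leaving the class aside and counting all 30,156 computed steps in which two molecules become one, none larger than 28 non-hydrogen atoms, the corrections have their median at +4.5 kcal/mol; +3.4 kcal/mol to +5.6 kcal/mol holds four in five; so the rule by the count of molecules reads, for a step of no known class: its electronic reaction energy plus 4.5 kcal/mol, with 1.1 kcal/mol as the margin. That count is mostly of cycloadditions, though, and a whole class of any kind can lie outside its margin. +3.6 kcal/mol is the median correction of 119 counted steps of this one class; four in five of them lie from +3.3 kcal/mol to +3.8 kcal/mol; the step told here stands under that range. On a further step of the class the estimate of the reaction energy with zero-point energy is its electronic reaction energy plus 3.6 kcal/mol, with a margin of 0.3 kcal/mol, that range's farthest reach from its median, which covers at least four in five of the counted steps; what the margin covers is the correction's spread, not the error of a reaction energy. On this step, by the count of molecules alone, -44.4 kcal/mol plus 4.5 kcal/mol gives -39.9 kcal/mol, which lies 1.3 kcal/mol from the computed -41.2 kcal/mol: outside the count's margin of 1.1 kcal/mol. By the class's median, -44.4 kcal/mol plus 3.6 kcal/mol, the estimate for this step is -40.8 kcal/mol: a gap of 0.4 kcal/mol to the computed -41.2 kcal/mol, outside the class's margin of 0.3 kcal/mol; on this step the class's rule is the closer of the two.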